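The bonds to make and break are in `c1c(C#N)ccc(-c2c(NC(C)(C)C)nc3[n:8]cccn23)c1.[CH3:7][Br:2]>>N(c1c(n2c([n+:8](ccc2)[CH3:7])n1)-c1ccc(C#N)cc1)C(C)(C)C.[Br-:2]`: N8-C7 forms, C7-Br2 breaks. C7 is the methyl carbon of the bromomethane. N8 is a ring nitrogen of the substrate. Two neutral reactants give two ions: N8 carries the positive charge in the product, and Br2 is bromide. As drawn, the step is an SN2 attack on an alkyl halide by the ring nitrogen of a pyridine-type ring. I have one saddle point to consider. How high is it? What happens to that height when I change the kind of energy? What happens to it when I change the zero?

I need a convention before any energy: numbers mean gas-phase electronic energy, counted from the separate molecules, unless said otherwise. OrbMol v2 (a neural network potential) supplied coordinates and energies. The saddle point of this step stands at a 30.1 kcal/mol barrier, in electronic energy, above the separate molecules. This is my reference number. The path started from one starting conformer.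

Now I change the kind of energy. I move to free energy, with low modes after Grimme. That treatment places each vibration between an oscillator and a free rotor, the softer the vibration the closer to the rotor. The barrier measured from the separated molecules climbs by 11.6 kcal/mol when free energy (low modes after Grimme, 298 K, 1 atm) takes the place of electronic energy. The saddle point now carries a 41.7 kcal/mol barrier, in free energy, above the separated molecules.

Next question: where does the count begin? Two partners give me two zeros: the molecules apart, or the pair lying together. I must name the zero each time. The electronic barrier is 5.2 kcal/mol higher from the partners' complex than from the separated molecules. In that count the saddle point stands at a 35.3 kcal/mol barrier, in electronic energy, above the complex of both partners. I take free energy on this zero too. Here the saddle point carries a 36.2 kcal/mol barrier, in free energy, above the two partners' complex. The potential was fitted to ωB97M-V with def2-TZVPD.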